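We start with the ring of reacting atoms at the saddle point, five atoms in all, and to see them we put the reaction on the board: `C[C-:5]=[N+:9]=[N:3][C:6](C)(O)[CH3:7]>>C[C:5](=[N:9]/[N:3]=[C:6](/C)O)[CH3:7]`. Going round, the five are C5, N9, N3, C6 and C7. On the left, C5 carries one methyl group and the formal negative charge, N9 carries the formal positive charge, and C6 carries the hydroxyl group and two methyl groups, one of them C7. On the right, C7 stands on C5, which now carries two methyl groups, C6 keeps one methyl group and the hydroxyl group, and the formal charges are gone. So C7-C5 forms and C7-C6 breaks in the same step. C6-N3 rises to a double bond and N3-N9 drops to a single bond.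

We have one set of geometries: the saddle point and the minima on both sides were optimised at B3LYP-D3(BJ)/def2-SVP, and every other level here is a single point on those structures. How high is the barrier to carry C7 from C6 to C5, and what is the reaction energy? And how far does each number differ from level to level, for this one saddle point?

Energies are given in electronic energy at B3LYP-D3(BJ)/def2-SVP in the gas phase, unless something else is named, and a barrier is counted from the minimum at the reactant end of the path. For this shift of C7 the calculation gives a 55.8 kcal/mol barrier in electronic energy above the minimum at the reactant end of the path at B3LYP-D3(BJ)/def2-SVP in the gas phase. The two ends of the path stand at a reaction energy of -45.0 kcal/mol in electronic energy between the minima at the two ends of the path at B3LYP-D3(BJ)/def2-SVP in the gas phase.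

The name of the geometry's level tells us where to begin: the dispersion term comes off, the basis set stays. On those geometries we find a 57.6 kcal/mol barrier in electronic energy above the minimum at the reactant end of the path at B3LYP/def2-SVP//B3LYP-D3(BJ)/def2-SVP in the gas phase. Beside it stands a reaction energy of -45.4 kcal/mol in electronic energy between the minima at the two ends of the path at B3LYP/def2-SVP//B3LYP-D3(BJ)/def2-SVP in the gas phase. At B3LYP-D3(BJ)/def2-SVP, in electronic energy, the D3(BJ) dispersion term lowers the barrier, counted from the minimum at the reactant end of the path, by 1.8 kcal/mol.

Next on the board is M06-2X/def2-TZVP, with a new functional and a new basis set. On the same geometries we have a 57.1 kcal/mol barrier in electronic energy above the minimum at the reactant end of the path at M06-2X/def2-TZVP//B3LYP-D3(BJ)/def2-SVP in the gas phase. Beside it stands a reaction energy of -45.8 kcal/mol in electronic energy between the minima at the two ends of the path at M06-2X/def2-TZVP//B3LYP-D3(BJ)/def2-SVP in the gas phase. In electronic energy in the gas phase, the change from B3LYP-D3(BJ)/def2-SVP to M06-2X/def2-TZVP//B3LYP-D3(BJ)/def2-SVP raises the barrier, counted from the minimum at the reactant end of the path, by 1.3 kcal/mol.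

We close with ωB97M-V/def2-TZVP, another functional on that basis set. Here we read a 54.7 kcal/mol barrier in electronic energy above the minimum at the reactant end of the path at ωB97M-V/def2-TZVP//B3LYP-D3(BJ)/def2-SVP in the gas phase. Beside it stands a reaction energy of -48.3 kcal/mol in electronic energy between the minima at the two ends of the path at ωB97M-V/def2-TZVP//B3LYP-D3(BJ)/def2-SVP in the gas phase. In electronic energy in the gas phase, the change from B3LYP-D3(BJ)/def2-SVP to ωB97M-V/def2-TZVP//B3LYP-D3(BJ)/def2-SVP lowers the barrier, counted from the minimum at the reactant end of the path, by 1.1 kcal/mol.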